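`Clc1cccc([C:1](=[O:7])[SiH3:8])c1>>Clc1cccc([C:1][O:7][SiH3:8])c1`

`c1coc([C:1](=[O:7])[SiH3:8])n1>>c1coc([C:1][O:7][SiH3:8])n1`

One class holds both reactions shown: taken from left to right as drawn, either one is a 1,2-shift of silicon from carbon to oxygen in an acylsilane.

In the 3-chlorophenyl member and the oxazol-2-yl member alike, the left-hand side is a single molecule: carbon C1 has a double bond to oxygen O7, a bond to silicon Si8, which carries the three hydrogens of the silyl group, and a bond to a ring. The right-hand side of each reaction is again a single molecule. Its new bond is Si8-O7. Si8-C1 is lost, and C1-O7 drops to a single bond. As drawn, C1 on the right-hand side has two bonds, one to O7 and one to the ring, and O7 links C1 to Si8.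

The one group changed from one member to the other is that ring. On both sides it is bonded directly to C1, an atom whose bonds change. The 3-chlorophenyl group is a six-membered ring of carbons, with one ring carbon between the attachment point and the carbon bearing chlorine. The oxazol-2-yl group is a five-membered ring holding one oxygen and one nitrogen, and its attachment carbon stands between those two atoms.

One definition serves both members: right-hand side less left-hand side, taken between the reactant and the product, each at its lowest located minimum; structures are not part of the comparison: reactants and products are those optimised at B3LYP-D3(BJ)/def2-SVP for both levels; which member has the lower, that is the more negative, reaction energy is said only for differences above 1.0 kcal/mol; what is compared throughout is the electronic reaction energy in the gas phase.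

The reaction energies at B3LYP/def2-SVP are 31.3 kcal/mol (the 3-chlorophenyl member) and 33.3 kcal/mol (the oxazol-2-yl member); the difference comes to 2.0 kcal/mol, and the lower value belongs to the 3-chlorophenyl member.

For the reaction energy at B3LYP-D3(BJ)/def2-SVP the calculation returns 33.0 kcal/mol for the 3-chlorophenyl member and 34.6 kcal/mol for the oxazol-2-yl member; the 3-chlorophenyl member's reaction energy is the lower of the two, by 1.6 kcal/mol.

Run the oxazol-2-yl member's reaction forwards and the 3-chlorophenyl member's backwards, on paper: the energy of that exchange is the oxazol-2-yl member's reaction energy less the 3-chlorophenyl member's.

As the level changes, the 3-chlorophenyl member's reaction energy shifts by +1.7 kcal/mol, the oxazol-2-yl member's by +1.3 kcal/mol; the difference between the two changes by 0.4 kcal/mol, from +2.0 kcal/mol to +1.6 kcal/mol.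

The count for this class covers 98 pairs built from 80 reactions: a reaction energy shifts by 2.1 kcal/mol in the median, a difference by 0.3 kcal/mol (sizes only); eight in ten differences change by 0.5 kcal/mol at most; a lower member is named at B3LYP/def2-SVP in 48 pairs; at B3LYP-D3(BJ)/def2-SVP that member stays lower in 45, gives way in none, and the call is too close in 3; this pair is one of the pairs counted for the class.

If a pair is a new one of this class, the difference at B3LYP/def2-SVP is kept as the estimate at B3LYP-D3(BJ)/def2-SVP, with 0.5 kcal/mol either way covering eight cases out of ten; the lower member stays the lower in 45 of 48 pairs that can be ranked; single reaction energies are shifted at least twice as much, 2.1 kcal/mol against 0.3 kcal/mol in the median; agreement between the two settings is counted; the accuracy of either level is a separate matter.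

In this pair the difference changes by 0.4 kcal/mol, within the rule's 0.5 kcal/mol; the 3-chlorophenyl member stays the lower member, at B3LYP/def2-SVP and at B3LYP-D3(BJ)/def2-SVP.

How often such an estimate holds was counted on some computed cases of the class; for further cases it may hold less often.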